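`O=[N+]([O-])c1cccc([C:3]([CH:6]=[C:5]=[O:4])=[O:8])c1.C[C:10]#[CH:2]`

Two bonds have to be made here, O8-C10 and C5-C2, and nothing in the drawing comes apart outright. We put the reaction on the board: `O=[N+]([O-])c1cccc([C:3]([CH:6]=[C:5]=[O:4])=[O:8])c1.C[C:10]#[CH:2]>>C[c:10]1[o:8][c:3](-c2cccc([N+](=O)[O-])c2)[cH:6][c:5](=[O:4])[cH:2]1`. As drawn, from left to right, this step is a [4+2] cycloaddition of an alpha-oxoketene with an alkyne to a 4H-pyran-4-one.

Let us read the left side slowly. C5 is the ketene carbon: it carries O4 and is double-bonded to C6. C6 is joined to C3, and C3 carries O8 as a ketone oxygen along with the benzene ring that bears the nitro group. In the alkyne, C10 carries the methyl group, C2 carries the terminal hydrogen, and the two are triply bonded. The product holds a six-membered ring. Going round it we meet O8, C3, C6, C5, C2 and C10, with O4 outside the ring on C5 as a carbonyl oxygen.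

We want a measure for these changes, and by bond order is meant the Wiberg bond order in the IAO basis. Reading the two sides of the drawing against each other, C3-C6 rises to a double bond. O8-C3 drops to a single bond. C6-C5 drops to a single bond as well, and C2-C10 drops from a triple to a double bond.

Now we walk along the path from the reactant end, and we need a convention for the energies: unless something else is named, an energy here is an electronic energy at B3LYP-D3(BJ)/def2-SVP in the gas phase, and a barrier is counted from the complex of the two partners. Where on the way does the transition state lie? The transition state comes at 31% of the stretch of the path in which the bonds change. We look there at the pair C5 and C2 and the pair O8 and C10: 31% into the stretch of the path in which the bonds change, the electronic energy at B3LYP-D3(BJ)/def2-SVP in the gas phase stands at 17.8 kcal/mol above the complex of the two partners; O8-C10 is 2.37 Å long (bond order 0.11), C5-C2 is 1.95 Å long (0.41). The climb to this saddle point, in the calculation, comes out as a barrier of 17.8 kcal/mol in electronic energy above the complex of the two partners at B3LYP-D3(BJ)/def2-SVP in the gas phase. Beside it stands a barrier of 24.1 kcal/mol in electronic energy above the complex of the two partners at ωB97M-V/def2-TZVP//B3LYP-D3(BJ)/def2-SVP in the gas phase.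

How far have the two forming bonds come at the transition state, taken as a pair? The two forming bonds have made 24% of their change in bond order at the transition state, on average: by that measure (under 40% early, over 60% late) it is early; where it lies on the way, in per cent of the stretch, is another measure. Do C5-C2 and O8-C10 change together, or one after the other? Along the path C5-C2 changes before O8-C10. Each bond has its own mark on the way: C5-C2 is half changed at 39% of the stretch of the path in which the bonds change, and O8-C10 is half changed at 64% of that stretch. The path runs in one stage.

Next we turn again to O8 and C10, with C5 and C2 beside them: 75% into the stretch of the path in which the bonds change, the electronic energy at B3LYP-D3(BJ)/def2-SVP in the gas phase stands at 8.7 kcal/mol below the complex of the two partners; O8-C10 is 1.85 Å long (bond order 0.68), C5-C2 is 1.54 Å long (0.94). The point at 75% of that stretch is not the path's end: its energy stands 48.2 kcal/mol above the minimum at the product end of the path. In the calculation the step has a reaction energy of -56.9 kcal/mol in electronic energy between the minima at the two ends of the path at B3LYP-D3(BJ)/def2-SVP in the gas phase.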